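Question: how does the ketene-bearing cyclobutene `NC1C=CC1C=C=O` pass into the cyclohexadienone `NC1C=CC(=O)C=C1`, where on the path does the transition state lie, and how high is the barrier?

Start from the structures as drawn. The reactant `NC1C=[CH:5][CH:8]1[CH:9]=[C:2]=O` is a four-membered ring that holds one double bond. C5 is one end of that double bond, and its other end is bonded to the ring carbon that carries the amino group. C8 is the saturated ring carbon next to C5, and it carries the side arm: C9, then the ketene carbon C2, then oxygen. In the product `NC1C=[CH:5][C:2](=O)[CH:9]=[CH:8]1` the ring has six members and C2 is its carbonyl carbon. To get there, C2-C5 forms and C5-C8 breaks. In the drawing C9-C8 rises to a double bond and C2-C9 drops to a single bond. The reacting atoms C2, C5, C8 and C9 make up a ring of four atoms at the transition state.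

What would one expect from these structures alone? The forecaster reasoned that the amino group close to the ring double bond should make C5 a nucleophile (a mistake, since that group sits on a saturated carbon and is not conjugated with the double bond), and it thought of the ketene carbon C2 as the electrophile. It therefore expected the new bond from C2 to C5 to start ahead of the ring bond's cleavage. The forecaster pictured a charge-separated bicyclic arrangement that would build up, and it expected C5-C8 to give way only afterwards, so that the path would run in two stages. The forecaster judged the step to be strongly exothermic, so the transition state should come early. For the barrier, the forecaster thought the pairing favourable, though it expected the swing of the ketene arm over the ring to cost something, and its guessed height was set accordingly.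

Now the path itself. Two conventions come in front of the numbers: the level is B3LYP-D3(BJ)/def2-SVP in the gas phase and the energies are given in electronic energy, unless something else is named; a barrier is counted from the minimum at the reactant end of the path. Likewise, charges are IAO charges and bond orders are Wiberg bond orders in the IAO basis.

The place to look is the pair of bonds at C5, near the top of the profile. In the calculation, 51% into the stretch of the path in which the bonds change, the electronic energy at B3LYP-D3(BJ)/def2-SVP in the gas phase stands at 55.2 kcal/mol above the minimum at the reactant end of the path; C2-C5 is 1.87 Å long (bond order 0.52), C5-C8 is 2.00 Å long (0.52). The location of the saddle point comes next: the transition state comes at 52% of the stretch of the path in which the bonds change. Concerning that position, the blind forecast that the transition state would be early does not hold: judged by how far the bond changes have come, the transition state is central.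

Do the two bonds at C5 change one after the other? For the new bond, C2-C5 reaches half of its change at 51% of the stretch of the path in which the bonds change, and for the ring bond, C5-C8 reaches half of its change at 51% of that stretch. On the sequence, the blind forecast that C2-C5 would change before C5-C8 along the path stays open: the calculation does not settle it. The forecast that the path would run in two stages does not hold: along the path the bonds change in one stage.

Beyond the saddle point the same two bonds are again the thing to watch, now on the product side. The computed path shows that 76% into the stretch of the path in which the bonds change, the electronic energy at B3LYP-D3(BJ)/def2-SVP in the gas phase stands at 36.9 kcal/mol above the minimum at the reactant end of the path; C2-C5 is 1.71 Å long (bond order 0.83), C5-C8 is 2.22 Å long (0.10).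

That leaves the height of the climb. The path's own profile yields a barrier in electronic energy above the minimum at the reactant end of the path at B3LYP-D3(BJ)/def2-SVP in the gas phase that comes to 55.4 kcal/mol. A single-point energy on the same geometries gives a barrier in electronic energy above the minimum at the reactant end of the path at ωB97M-V/def2-TZVP//B3LYP-D3(BJ)/def2-SVP in the gas phase that comes to 58.5 kcal/mol. As to the height, the blind forecast of 20.0 kcal/mol for the barrier in electronic energy above the minimum at the reactant end of the path at B3LYP-D3(BJ)/def2-SVP in the gas phase was 35.4 kcal/mol too low.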